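Two bonds have to break in `COC(OC)[C:4]1=[C:2](C(F)(F)F)[N:6](C)[C:9](=[O:8])[C:7]1=O>>COC(OC)[C:4](/[C:2](C(F)(F)F)=[N:6]/C)=[C:7]=O.[C-:9]#[O+:8]`: N6-C9 and C9-C7. The step drawn here, read from left to right, is a loss of carbon monoxide from a pyrrole-2,3-dione to an imidoylketene. The reactant holds a five-membered ring, and both of these bonds run to C9, the carbon that bears O8. C9 leaves with O8 as carbon monoxide, and the ring opens. In the drawn product, N6-C2 rises to a double bond, C7-C4 rises to a double bond, C9-O8 rises to a triple bond, and C4-C2 drops to a single bond. The trifluoromethyl group stays on C2, the dimethoxymethyl group stays on C4, and the methyl group stays on N6.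

How high is the saddle point of this step? And what does "the barrier" mean when one saddle point can be quoted in several kinds of energy and from more than one zero? What follows is electronic energy at ωB97M-V/def2-TZVP on geometries from B3LYP-D3(BJ)/def2-SVP in the gas phase wherever nothing else is named, with each barrier counted from the reactant at its lowest located minimum. The climb to the saddle point comes out as a 45.6 kcal/mol barrier in electronic energy above the reactant at its lowest located minimum at ωB97M-V/def2-TZVP//B3LYP-D3(BJ)/def2-SVP in the gas phase. Zero-point energy is the next term to include, and with it the count stands at a 42.6 kcal/mol barrier in electronic energy with zero-point energy above the reactant at its lowest located minimum at ωB97M-V/def2-TZVP//B3LYP-D3(BJ)/def2-SVP in the gas phase. Enthalpy comes next, with a 43.1 kcal/mol barrier in enthalpy above the reactant at its lowest located minimum at ωB97M-V/def2-TZVP//B3LYP-D3(BJ)/def2-SVP in the gas phase. The free energy of activation is the free-energy difference between the saddle point and the starting minimum, the quantity that enters the rate constant of transition state theory. The harmonic treatment arrives at a 42.0 kcal/mol barrier in free energy (harmonic, 1 atm) above the reactant at its lowest located minimum at ωB97M-V/def2-TZVP//B3LYP-D3(BJ)/def2-SVP in the gas phase. With the low modes treated after Grimme, the same saddle point carries a 42.1 kcal/mol barrier in free energy (low modes after Grimme, 1 atm) above the reactant at its lowest located minimum at ωB97M-V/def2-TZVP//B3LYP-D3(BJ)/def2-SVP in the gas phase. The standard state is the remaining variable, and the two treatments give a 42.0 kcal/mol barrier in free energy (harmonic, 1 M) above the reactant at its lowest located minimum at ωB97M-V/def2-TZVP//B3LYP-D3(BJ)/def2-SVP in the gas phase and a 42.1 kcal/mol barrier in free energy (low modes after Grimme, 1 M) above the reactant at its lowest located minimum at ωB97M-V/def2-TZVP//B3LYP-D3(BJ)/def2-SVP in the gas phase.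

From where is the count taken? The minimum at the reactant end of the path is a starting point of its own, and from it the calculation gives a 45.1 kcal/mol barrier in electronic energy above the minimum at the reactant end of the path at ωB97M-V/def2-TZVP//B3LYP-D3(BJ)/def2-SVP in the gas phase.

Where does the step lead? The path shows a reaction energy of 34.1 kcal/mol in electronic energy between the minima at the two ends of the path at B3LYP-D3(BJ)/def2-SVP in the gas phase. The step has a reaction energy of 25.3 kcal/mol in electronic energy between the minima at the two ends of the path at ωB97M-V/def2-TZVP//B3LYP-D3(BJ)/def2-SVP in the gas phase.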